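Groups first, straight off the drawing: `C[C:1]([CH3:5])=[CH:3]/[C:9](C)=[N:7]/c1ccc(Br)cc1>>C[C:1](=[CH2:5])/[CH:3]=[C:9](/C)[NH:7]c1ccc(Br)cc1`. As drawn, from left to right, this step is a [1,5] sigmatropic shift of hydrogen from a methyl group, cis to the imine carbon and facing the lone pair of nitrogen, to the nitrogen of a 1-azadiene, giving a dienamine. The reactant is an open chain with one imine. C1 carries two methyl groups: C5, which holds H5, and a second, unlabelled one. C1 is double-bonded to C3, a carbon with one hydrogen, and C3 is joined to C9. C9, the imine carbon, bears a methyl group of its own and is double-bonded to N7. N7 bears a para-bromophenyl ring and has no hydrogen in the reactant. Counting from the carbon that holds H5 to the nitrogen that receives it gives the five-atom chain C5, C1, C3, C9, N7. H5-C5 breaks and H5-N7 forms. Along that chain, C5-C1 rises to a double bond, C1-C3 drops to a single bond, C3-C9 rises to a double bond and C9-N7 drops to a single bond. New in the product are the N-H bond on N7, now an amine nitrogen bearing C9 and the aryl ring, and the methylene end at C5. Electronic energies in the gas phase, barriers from the reactant at its lowest located minimum; both levels on geometries from B3LYP-D3(BJ)/def2-SVP. This step's barrier is 25.4 kcal/mol at B3LYP/def2-SVP and 24.9 kcal/mol at B3LYP-D3(BJ)/def2-SVP: it moves by -0.5 kcal/mol. In its class the 193 steps computed alike have a median move of -0.7 kcal/mol; eight of ten of those steps lie between -1.4 kcal/mol and -0.4 kcal/mol: this step lies inside that span. What carries over to a next step computed alike is the barrier at B3LYP/def2-SVP plus the class's median, with an allowance of 0.7 kcal/mol, as an estimate of the barrier at B3LYP-D3(BJ)/def2-SVP: no fewer than eight of ten counted steps lay within the allowance. This step's own two misses: 0.5 kcal/mol with nothing added, 0.2 kcal/mol with the median added (24.7 kcal/mol against 24.9 kcal/mol); the second is within the allowance. This step is one of the 193 steps counted.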